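`N[CH2:2][CH:7](O)[CH:9]=O`

Four atoms make up the ring in which everything happens at the saddle point: C2, H2, C9 and C7. Read them off the starting aldehyde `N[CH2:2][CH:7](O)[CH:9]=O`. C2 is the carbon that bears the amino group and the hydrogen H2. C7 is its neighbour, the carbon with the hydroxyl group. C9 is the aldehyde carbon, joined to C7.

The products are `N/[CH:2]=[CH:7]\O` and `O=[CH2:9]`, so the molecule splits into an enol that carries an amino group and a molecule of formaldehyde. For that to happen C7-C9 breaks and C2-H2 breaks. The hydrogen ends up on the departing aldehyde carbon, where C9-H2 forms. What is left between the two remaining carbons is C7-C2, which rises to a double bond. The whole change reads `N[CH2:2][CH:7](O)[CH:9]=O>>N/[CH:2]=[CH:7]\O.O=[CH2:9]`.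

The saddle point and the minima on both sides of it were optimised at B3LYP-D3(BJ)/def2-SVP in the gas phase. The other levels are single points on those same structures. A barrier quoted for a step like this is always a barrier at some level. How high is the climb for this hydrogen shift with loss of formaldehyde? By how much does the number differ when the level is changed? And what does the split cost between the two ends of the path?

One convention is needed for the energies: barriers are counted from the minimum at the reactant end of the path; unless something else is named they are given in electronic energy, in the gas phase, at B3LYP-D3(BJ)/def2-SVP.

The shifts come before the barriers, starting with the level closest in name to the geometry's own. The calculation finds that in electronic energy in the gas phase, the change from B3LYP-D3(BJ)/def2-SVP to B3LYP/def2-SVP//B3LYP-D3(BJ)/def2-SVP moves the barrier, counted from the minimum at the reactant end of the path, by 0.2 kcal/mol, which counts as about the same. Next in line, in electronic energy in the gas phase, the change from B3LYP-D3(BJ)/def2-SVP to M06-2X/def2-TZVP//B3LYP-D3(BJ)/def2-SVP raises the barrier, counted from the minimum at the reactant end of the path, by 5.6 kcal/mol. For the third of the other levels, in electronic energy in the gas phase, the change from B3LYP-D3(BJ)/def2-SVP to ωB97M-V/def2-TZVP//B3LYP-D3(BJ)/def2-SVP raises the barrier, counted from the minimum at the reactant end of the path, by 5.4 kcal/mol.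

Now the barriers themselves, in the same order of levels: with the saddle point and the minima on both sides kept as optimised at B3LYP-D3(BJ)/def2-SVP, the barrier in electronic energy above the minimum at the reactant end of the path in the gas phase comes to 49.7 kcal/mol at B3LYP-D3(BJ)/def2-SVP, 49.9 kcal/mol at B3LYP/def2-SVP, 55.3 kcal/mol at M06-2X/def2-TZVP and 55.1 kcal/mol at ωB97M-V/def2-TZVP.

The reaction energies are a separate matter. The geometry's own level gives a 21.1 kcal/mol reaction energy in electronic energy between the minima at the two ends of the path at B3LYP-D3(BJ)/def2-SVP in the gas phase. Beside it stands a 21.6 kcal/mol reaction energy in electronic energy between the minima at the two ends of the path at B3LYP/def2-SVP//B3LYP-D3(BJ)/def2-SVP in the gas phase. Then comes a 23.6 kcal/mol reaction energy in electronic energy between the minima at the two ends of the path at M06-2X/def2-TZVP//B3LYP-D3(BJ)/def2-SVP in the gas phase. The remaining single points yield a 25.0 kcal/mol reaction energy in electronic energy between the minima at the two ends of the path at ωB97M-V/def2-TZVP//B3LYP-D3(BJ)/def2-SVP in the gas phase.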